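What the forecaster could see were the drawn structures, the list of changing bonds and the setting of the calculation; what it could not see was any number that came from it. The reactants are the imine `[NH:2]=[CH2:5]` and the allenyl alcohol `C=[C:8]=[CH:6][CH2:7]O`, and the single product is `C=[C:8](/[CH:6]=[CH:7]\O)[CH2:5][NH2:2]`. Read off the drawings, C5-C8 forms between the imine carbon and the central allene carbon, N2-H7 forms, and C7-H7 breaks at the carbon that bears the hydroxyl group. Alongside these, C8-C6 drops to a single bond, C7-C6 rises to a double bond, and C5-N2 drops to a single bond. The reacting atoms make up a ring of six atoms at the transition state.

The forecaster reasoned that the central allene carbon is the exposed site for attack. It reasoned that the conjugated diene of the product would stabilise the transition state as well. The forecaster thought that the lone pair of the hydroxyl group weakens the bond from C7 to H7, so that the hydrogen shift should be eased. The forecaster judged the imine a moderate acceptor, and it thought its double bond less polarised than that of a carbonyl group. It therefore expected a barrier typical of a thermal ene reaction between unactivated partners, and it expected the allene and the hydroxyl group to bring that figure down somewhat. For the hydrogen, the forecaster pictured an even hand-over, with the breaking bond expected to be stretched and the forming bond expected to be slightly the longer of the two. The forecaster assumed that bond making and bond breaking would be about half complete, and it guessed a central transition state.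

Bond orders (Wiberg, IAO basis) and IAO charges are ours, at B3LYP-D3(BJ)/def2-SVP on the geometries of the RGD1 data set. The saddle point and the energies are that set's own: electronic energies at B3LYP-D3/TZVP in the gas phase, each side as the set optimised it, each molecule on its own. The set assigned the saddle point to this reaction with a trained classifier, and it reports no path followed from it at a DFT level.

The geometry of the hydrogen transfer is the natural place to begin. The optimised saddle point has C7-H7 measuring 1.34 Å at the transition state. For this breaking bond, the forecast of 1.35 Å for C7-H7 is 0.01 Å longer than the calculated value and counts as a hit. On the nitrogen side of the same hydrogen the structure shows N2-H7 measuring 1.35 Å. The forecast of 1.38 Å for N2-H7 is 0.03 Å longer than the calculated value and counts as a hit. The carbon-carbon contact across the ring appears as C5-C8 measuring 2.23 Å.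

Bond orders describe the same picture in another currency. The hydrogen carries a C7-H7 bond order of 0.46 and an N2-H7 bond order of 0.42, and at the transition state, C7-H7 and N2-H7 are about equally far along. For the new carbon-carbon bond, the bond order of N2-H7 at the transition state, 0.42, is larger than that of C5-C8, 0.35. Expressed as shares of the change between reactant and product: C7-H7 stands at 51% of its change in bond order at the transition state, N2-H7 stands at 46% of its change in bond order, and C5-C8 stands at 36% of its change in bond order. The three bonds that only change their order stand at intermediate values, with a C8-C6 bond order of 1.52, a C7-C6 bond order of 1.26 and a C5-N2 bond order of 1.54. Over the ring as a whole the analysis yields a synchronicity of 0.91 at the transition state, and the three forming and breaking bonds have made 44% of their change in bond order on average at the transition state. As to where the saddle point lies between the two sides, the blind forecast that the transition state would be central holds: the saddle point is central.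

The energies remain. The product side is characterised by a reaction energy that comes to -39.5 kcal/mol. For the way back the data set implies a 63.7 kcal/mol reverse barrier above the product. In the forward direction the calculation gives a barrier above the separate reactants that comes to 24.3 kcal/mol. Against that figure, the blind forecast of 27.0 kcal/mol for the barrier lies 2.7 kcal/mol over the calculated value.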